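The difluoromethyl member is drawn as `FC(F)[CH2:5][OH:7].CC/[CH:9]=[N:6]/C>>FC(F)[CH:5]=[O:7].CC[CH2:9][NH:6]C`, and the cyclopropyl member as `C1CC1[CH2:5][OH:7].CC/[CH:9]=[N:6]/C>>C1CC1[CH:5]=[O:7].CC[CH2:9][NH:6]C`. One class holds both reactions shown: taken from left to right as drawn, either one is an uncatalysed transfer of two hydrogens from an alcohol to an imine.

Common to both members are the imine on the left-hand side, `CC/[CH:9]=[N:6]/C`, and the amine on the right-hand side, `CC[CH2:9][NH:6]C`. The left-hand side pairs this imine with an alcohol: `[OH:7][CH2:5]C(F)F` in the difluoromethyl member and `[OH:7][CH2:5]C1CC1` in the cyclopropyl member. The right-hand side pairs the amine with an aldehyde: `[O:7]=[CH:5]C(F)F` in the difluoromethyl member and `[O:7]=[CH:5]C1CC1` in the cyclopropyl member. In both members, the right-hand side has two bonds that the left-hand side has not: H5-C9, on the former imine carbon, and H7-N6, on the former imine nitrogen. Two bonds of the alcohol are gone: H5-C5 and O7-H7. C5-O7 rises to a double bond, and C9-N6 drops to a single bond. The one group that is changed stands on C5: the difluoromethyl member carries a difluoromethyl group there, and the cyclopropyl member a cyclopropyl group. On each side of either reaction, the group is bonded through its own carbon atom directly to C5, an atom whose bonds change. The other atoms of the group lie further off.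

Two reaction energies within 1.0 kcal/mol of each other are too close to call; otherwise the more negative one is named as the lower; only the level changes; the reaction energies stay electronic and in the gas phase; reactants and products keep the structures optimised at B3LYP-D3(BJ)/def2-SVP, at whichever level their energy is computed; either member's reaction energy is a difference between the separate, relaxed molecules of the two sides: right-hand side less left-hand side. The reaction energies at B3LYP/def2-SVP are 4.6 kcal/mol (the difluoromethyl member) and -7.3 kcal/mol (the cyclopropyl member); the two differ by 11.9 kcal/mol, with the cyclopropyl member the lower. The difluoromethyl member's reaction energy at B3LYP-D3(BJ)/def2-SVP amounts to 4.2 kcal/mol, the cyclopropyl member's to -7.7 kcal/mol; the two differ by 11.9 kcal/mol, with the cyclopropyl member the lower. On paper, the cyclopropyl member's reaction forwards and the difluoromethyl member's backwards add up to an exchange, whose energy is the cyclopropyl member's reaction energy less the difluoromethyl member's. As the level changes, the difluoromethyl member's reaction energy shifts by -0.4 kcal/mol, the cyclopropyl member's by -0.4 kcal/mol: the difference stays at -11.9 kcal/mol, the same to the tenth. The count for this class covers 169 pairs built from 157 reactions: this change of level shifts a reaction energy by 0.5 kcal/mol and the difference within a pair by 0.2 kcal/mol, median sizes; in eight pairs out of ten the difference changes by at most 0.6 kcal/mol; a lower member is named at B3LYP/def2-SVP in 117 pairs; at B3LYP-D3(BJ)/def2-SVP that member stays lower in 109, gives way in none, and the call is too close in 8; this pair is one of the pairs counted for the class. If a further pair from the class is to be judged, the difference at B3LYP/def2-SVP serves as the estimate at B3LYP-D3(BJ)/def2-SVP, to within 0.6 kcal/mol eight times out of ten; the ranking is kept in 109 of 117 ranked pairs; for a single reaction energy the median shift is 0.5 kcal/mol: at least twice a difference's 0.2 kcal/mol; what is measured is the change of level, not the error of either level. In this pair the difference is the same to the tenth at both settings, within the rule's 0.6 kcal/mol; at B3LYP/def2-SVP as at B3LYP-D3(BJ)/def2-SVP, the lower reaction energy belongs to the cyclopropyl member.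

How often such an estimate holds was counted on some computed cases of the class; for further cases it may hold less often.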